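Two bonds have to be made in `CC/[CH:6]=[N+:4](/C)[CH2-:3].CO[C:5](C)=[CH2:1]>>CC[C@H:6]1[N:4](C)[CH2:3][CH2:1][C@:5]1(C)OC`: C6-C5 forms and C3-C1 forms. C6-N4 drops to a single bond, and C5-C1 drops to a single bond. Now I read the partners. C3 and C6 both hang on N4, which also carries a methyl group. C6 carries an ethyl group. C1 is the bare methylene end of the alkene, and C5 carries a methyl group and a methoxy group. So C3 meets C1, C6 meets C5, and the product holds a ring of five atoms.

The step drawn here, read from left to right, is a 1,3-dipolar cycloaddition of an azomethine ylide to an alkene.

I pin down the geometry next. The saddle point and the minima on both sides were optimised at B3LYP-D3(BJ)/def2-SVP in gas phase. At that saddle point the reacting atoms form a ring of five atoms, and the arrangement is exo. Every other level I take up is a single point on those structures. Two questions stay open. How high is the saddle point? How far does that number differ from one level to the next?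

I need an energy now. What follows is electronic energy at B3LYP-D3(BJ)/def2-SVP in the gas phase, with each barrier counted from the separated molecules, wherever nothing else is named. The optimised structures give a barrier of 5.6 kcal/mol at B3LYP-D3(BJ)/def2-SVP in the gas phase, in electronic energy, above the separated molecules. The step as a whole carries a -60.0 kcal/mol reaction energy at B3LYP-D3(BJ)/def2-SVP in the gas phase, in electronic energy, between the separate, relaxed molecules of the two sides. These two are my reference.

I go through the levels by name, starting with B3LYP-D3(BJ)/6-31G(d). What barrier comes out there? It stands at a barrier of 4.1 kcal/mol at B3LYP-D3(BJ)/6-31G(d)//B3LYP-D3(BJ)/def2-SVP in the gas phase, in electronic energy, above the separated molecules. For the whole step I write down a -63.5 kcal/mol reaction energy at B3LYP-D3(BJ)/6-31G(d)//B3LYP-D3(BJ)/def2-SVP in the gas phase, in electronic energy, between the separate, relaxed molecules of the two sides. With B3LYP-D3(BJ)/def2-SVP as the reference, B3LYP-D3(BJ)/6-31G(d)//B3LYP-D3(BJ)/def2-SVP gives a barrier, counted from the separated molecules, that is 1.5 kcal/mol lower, in electronic energy in the gas phase.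

I stay on that basis set and turn to M06-2X/6-31G(d). Now the saddle point sits at a barrier of 4.5 kcal/mol at M06-2X/6-31G(d)//B3LYP-D3(BJ)/def2-SVP in the gas phase, in electronic energy, above the separated molecules. The two ends of the step are separated by a -71.4 kcal/mol reaction energy at M06-2X/6-31G(d)//B3LYP-D3(BJ)/def2-SVP in the gas phase, in electronic energy, between the separate, relaxed molecules of the two sides. With B3LYP-D3(BJ)/def2-SVP as the reference, M06-2X/6-31G(d)//B3LYP-D3(BJ)/def2-SVP gives a barrier, counted from the separated molecules, that is 1.1 kcal/mol lower, in electronic energy in the gas phase.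

Next comes a barrier of 5.4 kcal/mol at PBE0-D3(BJ)/def2-SVP//B3LYP-D3(BJ)/def2-SVP in the gas phase, in electronic energy, above the separated molecules. The step carries a -69.0 kcal/mol reaction energy at PBE0-D3(BJ)/def2-SVP//B3LYP-D3(BJ)/def2-SVP in the gas phase, in electronic energy, between the separate, relaxed molecules of the two sides. With B3LYP-D3(BJ)/def2-SVP as the reference, PBE0-D3(BJ)/def2-SVP//B3LYP-D3(BJ)/def2-SVP moves the barrier, counted from the separated molecules, by no more than 0.2 kcal/mol, in electronic energy in the gas phase: the two values count as about the same.

Now only the basis set changes, and I arrive at PBE0-D3(BJ)/def2-TZVP. What stands there? The saddle point comes out with a barrier of 9.4 kcal/mol at PBE0-D3(BJ)/def2-TZVP//B3LYP-D3(BJ)/def2-SVP in the gas phase, in electronic energy, above the separated molecules. The whole step comes out with a -62.1 kcal/mol reaction energy at PBE0-D3(BJ)/def2-TZVP//B3LYP-D3(BJ)/def2-SVP in the gas phase, in electronic energy, between the separate, relaxed molecules of the two sides. With B3LYP-D3(BJ)/def2-SVP as the reference, PBE0-D3(BJ)/def2-TZVP//B3LYP-D3(BJ)/def2-SVP gives a barrier, counted from the separated molecules, that is 3.8 kcal/mol higher, in electronic energy in the gas phase.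

One level remains: ωB97M-V/def2-TZVP. I write down a barrier of 9.7 kcal/mol at ωB97M-V/def2-TZVP//B3LYP-D3(BJ)/def2-SVP in the gas phase, in electronic energy, above the separated molecules. Beside it goes a -64.8 kcal/mol reaction energy at ωB97M-V/def2-TZVP//B3LYP-D3(BJ)/def2-SVP in the gas phase, in electronic energy, between the separate, relaxed molecules of the two sides. With B3LYP-D3(BJ)/def2-SVP as the reference, ωB97M-V/def2-TZVP//B3LYP-D3(BJ)/def2-SVP gives a barrier, counted from the separated molecules, that is 4.1 kcal/mol higher, in electronic energy in the gas phase. Endo and exo go by the alkene's methyl group here, and not by its ether group.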